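`C[Si](C)(C)C[C:1](=[CH2:8])[CH2:4][S:9][C:5]#[N:2]`

Which bonds change in this step, and what is attached at the reacting atoms? N2-C8 has to be made and S9-C4 has to be broken in `C[Si](C)(C)C[C:1](=[CH2:8])[CH2:4][S:9][C:5]#[N:2]>>C[Si](C)(C)C[C:1]([CH2:8][N:2]=[C:5]=[S:9])=[CH2:4]`. The step drawn here, read from left to right, is a [3,3]-sigmatropic rearrangement of an allylic cyanate or thiocyanate to an isocyanate or isothiocyanate. The reactant is an allylic thiocyanate: the methylene carbon C4 is bonded to C1 and to S9, and S9 carries the cyano group, in which C5 is triple-bonded to N2. C1 is double-bonded to the methylene end C8 and bears a trimethylsilylmethyl group. The product is an allylic isothiocyanate: N2 is bonded to the methylene carbon C8, and it is double-bonded to C5, which is double-bonded to S9. C4 is a methylene end in the product, double-bonded to C1. C5-S9 rises to a double bond, and N2-C5 goes from a triple to a double bond. C4-C1 rises to a double bond, and C1-C8 drops to a single bond. At the saddle point the reacting atoms form a ring of six atoms. N2 and S9 carry no substituent beyond the atoms named. One level serves throughout, B3LYP-D3(BJ)/def2-SVP, and the energies are electronic; no structure was relaxed in a solvent model: each such model acts on the gas-phase geometries as they are; each barrier stands above the reactant at its lowest located minimum. This step's barrier is 18.4 kcal/mol in a conductor-like polarizable continuum model of acetonitrile and 17.5 kcal/mol in the SMD (solvation model based on density) continuum model of acetonitrile, and the shift is -0.9 kcal/mol. Looking at all 384 counted steps of this class, the shifts centre on a median of -0.7 kcal/mol, with eight of ten inside -1.3 kcal/mol to -0.3 kcal/mol; this step belongs to those counted and lies within that span. When a further step of the class is taken up, to get the barrier in the SMD model of acetonitrile, take 0.7 kcal/mol off the one in the conductor-like model of acetonitrile, plus or minus 0.6 kcal/mol, the span's greatest distance from the median; no error of a continuum model is in that margin, only the spread of the shift; at 0.6 kcal/mol the margin is over half of the median's 0.7 kcal/mol: the rule says which way the barrier shifts rather than how far. Worked through for this step, 18.4 kcal/mol less 0.7 kcal/mol equals 17.7 kcal/mol; in the SMD model of acetonitrile the calculation finds 17.5 kcal/mol, a distance of 0.2 kcal/mol, inside the margin; with nothing taken off the gap would be 0.9 kcal/mol. On the same geometries the more reliable ωB97M-V/def2-TZVP puts this step's gas-phase barrier 9.7 kcal/mol higher than B3LYP-D3(BJ)/def2-SVP does.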